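Student: How high is the barrier for splitting `CC12C=CC(CO1)C2` into a diene and formaldehyde, and how does that number depend on the level of theory?

Tutor: Let us begin with the drawn structure, `C[C:5]12C[CH:7]([CH:3]=[CH:6]1)[CH2:9][O:1]2`. C5 is a bridgehead carbon that carries a methyl group, the ring oxygen O1, the alkene carbon C6 and an unlabelled methylene bridge. C7 is the other bridgehead: it bears one hydrogen and is joined to the alkene carbon C3, to the methylene carbon C9 and to the same methylene bridge. C9 and O1 are bonded to each other, so they make a two-atom bridge between C7 and C5.

Now look at the products, `C[C:5]1=[CH:6][CH:3]=[CH:7]C1` and `[CH2:9]=[O:1]`. To release the two-atom bridge, C7-C9 breaks and C5-O1 breaks. C9-O1 rises to a double bond, which gives the carbonyl group. In the carbon ring that stays, C7-C3 rises to a double bond, C6-C3 drops to a single bond, and C5-C6 rises to a double bond. The methyl group remains on C5, now at one end of the diene. At the saddle point the reacting atoms form a ring of six atoms.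

The saddle point and the minima on both sides were optimised at B3LYP-D3(BJ)/def2-SVP; every other level is a single point on those geometries. Before any energy, the convention: barriers are counted from the minimum at the reactant end of the path; unless something else is named they are given in electronic energy, in the gas phase, at B3LYP-D3(BJ)/def2-SVP.

How high is the climb, and where does the product side lie? For the climb the calculation gives a 25.6 kcal/mol barrier in electronic energy above the minimum at the reactant end of the path at B3LYP-D3(BJ)/def2-SVP in the gas phase. For the whole step it gives a 9.1 kcal/mol reaction energy in electronic energy between the minima at the two ends of the path at B3LYP-D3(BJ)/def2-SVP in the gas phase.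

What does the dispersion term contribute? With that term left out, the calculation gives a 26.0 kcal/mol barrier in electronic energy above the minimum at the reactant end of the path at B3LYP/def2-SVP//B3LYP-D3(BJ)/def2-SVP in the gas phase. As for the difference, at B3LYP-D3(BJ)/def2-SVP, in electronic energy, the D3(BJ) dispersion term moves the barrier, counted from the minimum at the reactant end of the path, by 0.4 kcal/mol, which counts as about the same. The step as a whole then comes out with an 8.1 kcal/mol reaction energy in electronic energy between the minima at the two ends of the path at B3LYP/def2-SVP//B3LYP-D3(BJ)/def2-SVP in the gas phase.

And the remaining level? There the calculation gives a 31.8 kcal/mol barrier in electronic energy above the minimum at the reactant end of the path at M06-2X/def2-TZVP//B3LYP-D3(BJ)/def2-SVP in the gas phase, along with a 12.4 kcal/mol reaction energy in electronic energy between the minima at the two ends of the path at M06-2X/def2-TZVP//B3LYP-D3(BJ)/def2-SVP in the gas phase. Set against the geometry's own level, in electronic energy in the gas phase, the change from B3LYP-D3(BJ)/def2-SVP to M06-2X/def2-TZVP//B3LYP-D3(BJ)/def2-SVP raises the barrier, counted from the minimum at the reactant end of the path, by 6.1 kcal/mol.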